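Bonds to make and bonds to break: you read them straight off `C/[CH:9]=[CH:6]/[CH:5]=[CH2:4].C[C:7](C=O)=[CH2:8]>>C[C@@H:9]1[CH:6]=[CH:5][CH2:4][C@:7](C)(C=O)[CH2:8]1`. C4-C7 and C9-C8 form. C4-C5, C6-C9 and C7-C8 each drop to a single bond, and C5-C6 rises to a double bond. What carries along for the ride? C9 bears a methyl group, while C7 bears a methyl group and the formyl group, and the product is a six-membered ring. As drawn, from left to right, this step is a Diels-Alder reaction.

The saddle point and the minima on both sides were optimised at B3LYP-D3(BJ)/def2-SVP in gas phase. At that saddle point the reacting atoms form a ring of six atoms, and the shape is endo, with formyl as the reference group, and s-cis. Every other level you meet today is a single point on those geometries. So here are your questions. How high is the barrier at the geometry's own level? What do the other levels give for these same structures? And how far from the reference does each one stand?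

The level is B3LYP-D3(BJ)/def2-SVP in the gas phase, the energies are given in electronic energy and a barrier is counted from the separated molecules, unless something else is named. Begin at home, where the calculation arrives at a barrier of 13.4 kcal/mol above the separated molecules, in electronic energy at B3LYP-D3(BJ)/def2-SVP in the gas phase. Now move through the levels in turn. The next single point brings a barrier of 17.3 kcal/mol above the separated molecules, in electronic energy at B3LYP-D3(BJ)/def2-TZVP//B3LYP-D3(BJ)/def2-SVP in the gas phase. Then you have a barrier of 24.1 kcal/mol above the separated molecules, in electronic energy at B3LYP/def2-SVP//B3LYP-D3(BJ)/def2-SVP in the gas phase. What comes after that? The answer is a barrier of 23.8 kcal/mol above the separated molecules, in electronic energy at B3LYP/6-31G(d)//B3LYP-D3(BJ)/def2-SVP in the gas phase. The last level in the row yields a barrier of 15.7 kcal/mol above the separated molecules, in electronic energy at M06-2X/6-31G(d)//B3LYP-D3(BJ)/def2-SVP in the gas phase.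

Now turn to the two ends of the reaction, and walk the same row. At home you find a -38.5 kcal/mol reaction energy between the separate, relaxed molecules of the two sides, in electronic energy at B3LYP-D3(BJ)/def2-SVP in the gas phase. The next level brings a -31.0 kcal/mol reaction energy between the separate, relaxed molecules of the two sides, in electronic energy at B3LYP-D3(BJ)/def2-TZVP//B3LYP-D3(BJ)/def2-SVP in the gas phase. Then comes a -28.9 kcal/mol reaction energy between the separate, relaxed molecules of the two sides, in electronic energy at B3LYP/def2-SVP//B3LYP-D3(BJ)/def2-SVP in the gas phase. After it you read a -28.8 kcal/mol reaction energy between the separate, relaxed molecules of the two sides, in electronic energy at B3LYP/6-31G(d)//B3LYP-D3(BJ)/def2-SVP in the gas phase. The row closes with a -45.4 kcal/mol reaction energy between the separate, relaxed molecules of the two sides, in electronic energy at M06-2X/6-31G(d)//B3LYP-D3(BJ)/def2-SVP in the gas phase.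

Back to the barriers, and to your last question. Hold each level against the reference, in the same order as before. With B3LYP-D3(BJ)/def2-SVP as the reference, B3LYP-D3(BJ)/def2-TZVP//B3LYP-D3(BJ)/def2-SVP gives a barrier, counted from the separated molecules, that is 3.9 kcal/mol higher, in electronic energy in the gas phase. And the next one? With B3LYP-D3(BJ)/def2-SVP as the reference, B3LYP/def2-SVP//B3LYP-D3(BJ)/def2-SVP gives a barrier, counted from the separated molecules, that is 10.7 kcal/mol higher, in electronic energy in the gas phase. Keep going along the row. With B3LYP-D3(BJ)/def2-SVP as the reference, B3LYP/6-31G(d)//B3LYP-D3(BJ)/def2-SVP gives a barrier, counted from the separated molecules, that is 10.4 kcal/mol higher, in electronic energy in the gas phase. One level remains for you. With B3LYP-D3(BJ)/def2-SVP as the reference, M06-2X/6-31G(d)//B3LYP-D3(BJ)/def2-SVP gives a barrier, counted from the separated molecules, that is 2.3 kcal/mol higher, in electronic energy in the gas phase. Outside that comparison, ωB97M-V/def2-TZVP, which benchmarks usually find more accurate, gives this step a barrier of 20.0 kcal/mol and a reaction energy of -41.1 kcal/mol on the same geometries.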